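`Clc1cccc(-[c:7]2[n:4][n:6][n:5](-c3ccccc3)[n:8]2)c1`

What has to happen to C7-N4 and N5-N6, and to C7-N8 and N6-N4, in this reaction? Take it as drawn, labels and all: `Clc1cccc(-[c:7]2[n:4][n:6][n:5](-c3ccccc3)[n:8]2)c1>>Clc1cccc([C:7]#[N+:8][N-:5]c2ccccc2)c1.[N:4]#[N:6]`. The step drawn here, read from left to right, is a loss of dinitrogen from a 2,5-disubstituted tetrazole to a nitrile imine.

What are you looking at on the left? You have a five-membered ring of one carbon and four nitrogens, and you can walk round it as C7, N4, N6, N5, N8 and back to C7. Which ring atoms carry a substituent? Only two of them do. C7 bears a meta-chlorophenyl group, joined through a ring carbon of that group. N5 bears a plain phenyl group. N4, N6 and N8 carry nothing beyond their ring bonds.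

Now, which bonds go? Two bonds break: C7-N4 and N5-N6. Look at where they sit in the ring. They are the two bonds that flank the pair N4 and N6, and cutting both opens the ring into two fragments. One fragment is that pair alone. The other holds C7, N8 and N5, with both aryl groups still in place. Does any bond form between atoms that were apart on the left? None does. Neither aryl ring has a bond that changes either.

What is new on the right? N4 and N6 now stand alone as dinitrogen, with N6-N4 drawn as a triple bond. The other product, `Clc1cccc([C:7]#[N+:8][N-:5]c2ccccc2)c1`, is an open chain. C7-N8 is drawn there as a triple bond, and C7 bears only N8 and the chlorophenyl group. N8 carries a formal plus charge, and N5, bonded to N8 and its phenyl group, carries a formal minus charge.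

Counted from the reactant at its lowest located minimum: electronic energies, gas phase, geometries from B3LYP-D3(BJ)/def2-SVP throughout. This step's barrier reads 39.0 kcal/mol at B3LYP/def2-SVP and 39.1 kcal/mol at B3LYP-D3(BJ)/def2-SVP, a move by +0.1 kcal/mol. The 171 steps of its class computed alike show -0.1 kcal/mol in the median for that change, eight of ten between -0.6 kcal/mol and +0.2 kcal/mol: this step lies inside that span. The class's median move, -0.1 kcal/mol, is small: what counts on a next step of this class computed alike is the allowance: the barrier at B3LYP/def2-SVP with the median added came within 0.5 kcal/mol of the barrier at B3LYP-D3(BJ)/def2-SVP in eight of ten or more of these steps. For this step the sum is 38.9 kcal/mol and the barrier at B3LYP-D3(BJ)/def2-SVP 39.1 kcal/mol: 0.2 kcal/mol apart, within the allowance; without the median added the miss is 0.1 kcal/mol; this step is itself among the 171 steps counted.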